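Read the structures first, and trust only what they show: `C/[CH:3]=[CH:4]\[CH2:2][O:6]/[CH:7]=[CH:5]/c1ccc(C(F)(F)F)cc1>>C[C@H:3]([CH:4]=[CH2:2])[C@@H:5](c1ccc(C(F)(F)F)cc1)[CH:7]=[O:6]`. C3 carries a methyl group and is double-bonded to C4. C4 is joined to C2, a methylene carbon, and C2 is joined to the ether oxygen O6. On the other side of O6 stands C7, double-bonded to C5. C5 carries a benzene ring, and that ring bears a trifluoromethyl group.

The step drawn here, read from left to right, is a Claisen-type [3,3]-sigmatropic rearrangement of an allyl vinyl or allyl aryl ether, sulfide or amine.

The drawing fixes what has to change. C5-C3 forms and O6-C2 breaks. C7-O6 rises to a double bond, and so does C2-C4. C5-C7 drops to a single bond, and so does C4-C3.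

The forecaster reasoned that the ether oxygen would ease the breaking of O6-C2. It reasoned that the aryl group on C5 would stabilise radical or anionic character there. From this the forecaster concluded that O6-C2 would change before C5-C3. The forecaster judged that the transition state would be central. A pericyclic process of this kind should pass a single transition state with no intermediate, in one stage. The forecaster expected aryl conjugation and the cis alkene geometry to lower the barrier relative to the parent reaction.

All of that needs testing against the path. What follows is electronic energy at B3LYP-D3(BJ)/def2-SVP in the gas phase, with each barrier counted from the minimum at the reactant end of the path, wherever nothing else is named. The bond orders are of Wiberg's kind, in the IAO basis and the charges are IAO charges.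

Where does the transition state lie? 40% of the stretch of the path in which the bonds change lies before the transition state. What do C5-C3 and O6-C2 look like at that spot? The point at 40% of the stretch of the path in which the bonds change has an electronic energy at B3LYP-D3(BJ)/def2-SVP in the gas phase of 24.5 kcal/mol above the minimum at the reactant end of the path, with 2.47 Å for C5-C3 (bond order 0.24), 2.02 Å for O6-C2 (0.35).

How high is the climb? The calculation has a barrier of 30.3 kcal/mol above the minimum at the reactant end of the path, in electronic energy at ωB97M-V/def2-TZVP//B3LYP-D3(BJ)/def2-SVP in the gas phase. On the path's own profile the step shows a barrier of 24.5 kcal/mol above the minimum at the reactant end of the path, in electronic energy at B3LYP-D3(BJ)/def2-SVP in the gas phase. The blind forecast of 27.0 kcal/mol for the barrier in electronic energy above the minimum at the reactant end of the path at B3LYP-D3(BJ)/def2-SVP in the gas phase lies 2.5 kcal/mol over the calculated value.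

Does the saddle point sit in the middle of the bond changes? The blind forecast that the transition state would be central holds: early or late is judged here by the bond orders: on average the two forming and breaking bonds have come 44% of their way at the transition state (early under 40%, late over 60%), which makes it central; the place on the way, in per cent of the stretch, is a second measure.

Which of the two bonds moves first? The blind forecast that O6-C2 would change before C5-C3 along the path holds: along the path C5-C3 lags behind O6-C2. Bond by bond, O6-C2 reaches half of its change at 32% of the stretch of the path in which the bonds change; C5-C3 reaches half of its change at 61% of that stretch.

How many stages does the path have? The blind forecast that the path would run in one stage holds: the path runs in one stage.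

What remains of O6-C2 on the other side of the saddle point, and what has become of C5-C3? The point at 97% of the stretch of the path in which the bonds change has an electronic energy at B3LYP-D3(BJ)/def2-SVP in the gas phase of 2.6 kcal/mol above the minimum at the reactant end of the path, with 1.72 Å for C5-C3 (bond order 0.84), 2.54 Å for O6-C2 (0.03).

The path goes on beyond the point at 97% of that stretch: the energy there is still 10.7 kcal/mol above the minimum at the product end of the path. The step has a reaction energy that comes to -8.1 kcal/mol between the minima at the two ends of the path, in electronic energy at B3LYP-D3(BJ)/def2-SVP in the gas phase.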